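`C[C:6]([O:9][CH2:2][C:4](C(F)F)=[CH2:3])=[S:1]`

Six atoms make up the ring in which the bonds change: S1, C6, O9, C2, C4 and C3, joined in that sequence, with S1 and C3 closing the ring. In the transition state they form a chair. The reaction as drawn is `C[C:6]([O:9][CH2:2][C:4](C(F)F)=[CH2:3])=[S:1]>>C[C:6](=[O:9])[S:1][CH2:3][C:4](C(F)F)=[CH2:2]`. The step drawn here, read from left to right, is a [3,3] rearrangement of an O-allylic thiono compound to the S-allylic thiolo compound, drawn as one step.

In the reactant `[CH2:3]=[C:4]([CH2:2][O:9][C:6](C)=[S:1])C(F)F`, C6 carries a methyl group, a double bond to S1 and a single bond to O9. O9 is joined to the methylene carbon C2, and C2 to C4, which bears the difluoromethyl group and a double bond to the methylene end C3. In the product `[CH2:2]=[C:4]([CH2:3][S:1][C:6](C)=[O:9])C(F)F`, C6 carries the same methyl group, now with a double bond to O9 and a single bond to S1. S1 is joined to C3, and C3 to C4, whose double bond now runs to C2. Two bonds are drawn as forming or breaking: S1-C3 forms and O9-C2 breaks. The drawing also relocates both double bonds: C6-O9 rises to a double bond, S1-C6 drops to a single bond, C2-C4 rises to a double bond and C4-C3 drops to a single bond. No bond to the methyl or the difluoromethyl group changes in the drawing.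

For the energies that come next, the level is B3LYP-D3(BJ)/def2-SVP in the gas phase, the energies are given in electronic energy and a barrier is counted from the minimum at the reactant end of the path, unless something else is named. Throughout, bond orders are Wiberg bond orders in the IAO basis and charges are IAO charges.

The pairs to watch along the path are S1 with C3 and O9 with C2: 2% of the way along the stretch of the path in which the bonds change, the electronic energy at B3LYP-D3(BJ)/def2-SVP in the gas phase lies 18.1 kcal/mol above the minimum at the reactant end of the path; S1-C3 measures 2.83 Å (bond order 0.05), O9-C2 measures 1.48 Å (0.86). The path has a single stage.

Where does the transition state lie? 37% of the stretch of the path in which the bonds change lies before the transition state. How high is the barrier? The climb comes out as a 28.9 kcal/mol barrier above the minimum at the reactant end of the path, in electronic energy at B3LYP-D3(BJ)/def2-SVP in the gas phase. Beside it stands a 33.4 kcal/mol barrier above the minimum at the reactant end of the path, in electronic energy at ωB97M-V/def2-TZVP//B3LYP-D3(BJ)/def2-SVP in the gas phase.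

Does the transition state count as early, central or late? At the transition state the two forming and breaking bonds stand, on average, at 41% of their change in bond order; under 40% counts as early and over 60% as late, so it is central; the per cent of the stretch measures something else, the place on the way.

What do S1-C3 and O9-C2 measure at that point? 37% of the way along the stretch of the path in which the bonds change, the electronic energy at B3LYP-D3(BJ)/def2-SVP in the gas phase lies 28.9 kcal/mol above the minimum at the reactant end of the path; S1-C3 measures 2.55 Å (bond order 0.31), O9-C2 measures 1.87 Å (0.45).

From the point at 37% of that stretch the energy has 41.3 kcal/mol yet to fall to the minimum at the product end of the path. The calculation gives a reaction energy of -12.4 kcal/mol between the minima at the two ends of the path, in electronic energy at B3LYP-D3(BJ)/def2-SVP in the gas phase.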